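When this small three-atom chain adds across the double bond of a substituted five-membered ring, which way round can it go, and how high is the barrier each way?

Let us begin with what the two ways share. Both paths start from the same two molecules. One is `[CH:7]#[N+:4][NH-:9]`, a chain of three heavy atoms. The other is `COC(OC)[C:3]1=[CH:6]CCC1`, a five-membered carbon ring with one double bond and a dimethoxymethyl group on one of the two alkene carbons. Now name the reacting atoms. In the chain, C7 is the carbon end, N4 is the middle atom with the formal positive charge, and N9 is the nitrogen end with the formal negative charge. In the ring, C3 is the alkene carbon that bears the dimethoxymethyl group, and C6 is the alkene carbon that bears a hydrogen.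

The chain has two ends and the double bond has two ends, and that leaves exactly two ways to pair them. One pairing is this: `[CH:7]#[N+:4][NH-:9].COC(OC)[C:3]1=[CH:6]CCC1>>COC(OC)[C@@:3]12CCC[C@@H:6]1[CH:7]=[N:4][NH:9]2`. Here C7 joins C6 and N9 joins C3, and the dimethoxymethyl-bearing carbon ends up bonded to nitrogen. The other pairing swaps the partners: `[CH:7]#[N+:4][NH-:9].COC(OC)[C:3]1=[CH:6]CCC1>>COC(OC)[C@:3]12CCC[C@H:6]1[NH:9][N:4]=[CH:7]2`. Here C7 joins C3 and N9 joins C6, and the dimethoxymethyl-bearing carbon ends up bonded to carbon.

Each product holds a new five-membered ring made of C3, C6, C7, N4 and N9, and that ring shares one edge with the old carbon ring. The ring double bond C3-C6 drops to a single bond on either path. C7-N4 is drawn triple in the chain and double in both products. The two paths differ only in which ends meet.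

That leaves some open questions. How far have the new bonds come at each transition state? How high is each barrier? What, if anything, sets the two transition states apart? And how do the two products compare in energy?

At each transition state the reacting atoms form a ring of five atoms. Bond orders are Wiberg bond orders in the IAO basis, at B3LYP-D3(BJ)/def2-SVP.

Take the path that joins C3 to N9, with C7-C6 as the other new bond. C7-C6 stands at 26% of its change in bond order at the transition state of the dimethoxymethyl-bearing carbon at nitrogen path, and N9-C3 stands at 20% of its change in bond order. On average the two forming bonds stand at 23% of their change in bond order. How evenly do the two bonds share the change? The calculation finds a synchronicity of 0.88 at the transition state of the dimethoxymethyl-bearing carbon at nitrogen path.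

Now turn to the path that joins C3 to C7, with N9-C6 as the other new bond. C7-C3 stands at 25% of its change in bond order at the transition state of the dimethoxymethyl-bearing carbon at carbon path, and N9-C6 stands at 22% of its change in bond order. On average the two forming bonds stand at 24% of their change in bond order. For the evenness of this pair, the optimised structure has a synchronicity of 0.93 at the transition state of the dimethoxymethyl-bearing carbon at carbon path.

With both transition states described, the energies can come in. Energies are given in electronic energy at ωB97M-V/def2-TZVP//B3LYP-D3(BJ)/def2-SVP in the gas phase and a barrier is counted from the separated molecules, unless something else is named. How high are the two barriers? From the dimethoxymethyl-bearing carbon at nitrogen path to the dimethoxymethyl-bearing carbon at carbon path the barrier in electronic energy above the separated molecules at ωB97M-V/def2-TZVP//B3LYP-D3(BJ)/def2-SVP in the gas phase goes up by 1.5 kcal/mol, from 6.8 kcal/mol to 8.3 kcal/mol. As a verdict on the two saddle points, the dimethoxymethyl-bearing carbon at nitrogen path is favoured over the dimethoxymethyl-bearing carbon at carbon path, of the paths computed.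

What sets the two transition states apart? Begin with the overall progress of the new bonds: the mean share of their change in bond order that the two forming bonds have made at the transition state of the dimethoxymethyl-bearing carbon at nitrogen path, 23%, and that at the transition state of the dimethoxymethyl-bearing carbon at carbon path, 24%, are about the same. Where do the saddle points stand along their paths? The transition state is early in both paths. And how do the two new bonds stand against each other on the path that joins C3 to C7? C7-C3 and N9-C6 are about equally far along at the transition state of the dimethoxymethyl-bearing carbon at carbon path.

Now look at the product ends of the two paths. The reaction energy in electronic energy between the separate, relaxed molecules of the two sides at ωB97M-V/def2-TZVP//B3LYP-D3(BJ)/def2-SVP in the gas phase on the dimethoxymethyl-bearing carbon at carbon path, -68.1 kcal/mol, is higher than that on the dimethoxymethyl-bearing carbon at nitrogen path, -70.3 kcal/mol.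

One pair of numbers remains, from the level used for the geometries themselves: the barrier in electronic energy above the separated molecules at B3LYP-D3(BJ)/def2-SVP in the gas phase on the dimethoxymethyl-bearing carbon at nitrogen path, 3.0 kcal/mol, is lower than that on the dimethoxymethyl-bearing carbon at carbon path, 4.4 kcal/mol.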